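`N#CC/[CH:6]=[S+:9]/[O-:5].C[C:7]#[C:4]c1ccoc1`

The bonds at issue are C6-C7, O5-C4, C6-S9, C7-C4 and S9-O5, and all five lie within the reaction `N#CC/[CH:6]=[S+:9]/[O-:5].C[C:7]#[C:4]c1ccoc1>>C[C:7]1=[C:4](c2ccoc2)[O:5][S:9][C@H:6]1CC#N`. The step drawn here, read from left to right, is a 1,3-dipolar cycloaddition of a sulfine (a thiocarbonyl oxide) to an alkyne.

The sulfine `N#CC/[CH:6]=[S+:9]/[O-:5]` contributes a chain of three atoms: C6, S9 and O5. As drawn, C6 is joined to S9 by a double bond, S9 bears a formal positive charge and O5 a formal negative charge. C6 carries one hydrogen and a cyanomethyl group, whose methylene carbon is bonded directly to C6 and bears the cyano group. The cyano group thus stands next to the reacting carbon and does not sit on it. The alkyne `C[C:7]#[C:4]c1ccoc1` contributes two atoms, C7 and C4, joined by a triple bond. C7 bears a methyl group. C4 bears a furan ring, attached through a ring carbon that has no bond to the ring oxygen.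

Two bonds form. C6-C7 joins the sulfine carbon to the methyl-bearing alkyne carbon, and O5-C4 joins the sulfine oxygen to the furan-bearing alkyne carbon. Within the sulfine, C6-S9 drops to a single bond. Within the alkyne, C7-C4 drops to a double bond. S9-O5 is drawn as a single bond on both sides of the arrow. The product carries no formal charge at S9 or O5. As drawn, no bond breaks outright.

The product `C[C:7]1=[C:4](c2ccoc2)[O:5][S:9][C@H:6]1CC#N` contains a ring of five atoms, running C6, C7, C4, O5, S9, with the sulfur and the oxygen adjacent. In it, C7 keeps the methyl group and C4 keeps the furan ring, and these two groups stand on the two ends of the ring double bond. C6 has four single bonds, to C7, S9, the methylene carbon and hydrogen, and it is a stereocentre with one configuration drawn. The furan ring and the cyano group are drawn unchanged on both sides.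

At the saddle point, the reacting atoms C6, C7, C4, O5 and S9 form a ring of five atoms. How far along the path does that saddle point lie, and where does this step stand among others of its class?

Counted from the complex of the two partners, the energies are electronic, at B3LYP-D3(BJ)/def2-SVP in the gas phase; how far a bond has come is measured by the share made of its change in Wiberg bond order from end to end of the path. The barrier comes to 20.2 kcal/mol, the reaction energy to -57.0 kcal/mol. The saddle point has C6-C7 at 2.19 Å (bond order 0.36) and O5-C4 at 2.28 Å (bond order 0.24). The 405 steps of its class, computed alike, have a median of 30% for how far the two forming bonds have come at the saddle point, and eight of ten lie between 28% and 31%; here it is 29% on the mean: this step lies at the lower edge of that span, within a point of its end. Of these steps the half with a reaction energy of -57.5 kcal/mol or under has its saddle points at a median of 29%, the other half at 30%: within a point of each other: in this class the two halves do not part; this step is of the less downhill half. Three classes computed alike, in the order of their median reaction energies, each with that median and with the median of how far the bonds have come at its saddle points: this step's own class, 405 steps: -57.5 kcal/mol, 30%; 299 steps of the kind a 1,3-dipolar cycloaddition of a sulfine (a thiocarbonyl oxide) to an alkene: -30.6 kcal/mol, 37%; 49 steps of the kind a loss of carbon monoxide from a pyrrole-2,3-dione to an imidoylketene: +39.7 kcal/mol, 75%. Eight of ten or more of the steps of this step's class keep within 2 points of its median; allow for as much on a next step of the class. Oxidised sulfur needs a larger basis than def2-SVP. With the geometries unchanged, a better level, ωB97M-V/def2-TZVP, gives this step a barrier of 27.0 kcal/mol and a reaction energy of -49.2 kcal/mol. At ωB97M-V/def2-TZVP the median reaction energy for this step's class would be about -50 kcal/mol in place of -57.5 kcal/mol. At ωB97M-V/def2-TZVP the median reaction energy for the 1,3-dipolar cycloaddition of a sulfine to an alkene would be about -27 kcal/mol in place of -30.6 kcal/mol. At ωB97M-V/def2-TZVP the median reaction energy for the loss of carbon monoxide from a pyrrole-2,3-dione to an imidoylketene would be about +31 kcal/mol in place of +39.7 kcal/mol.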